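Bonds to make and break in `O=C[C:10]1=[CH:6][CH:5]=[CH:2][CH2:3][S:9](=O)(=O)[CH2:7]1>>O=C[C:10](/[CH:6]=[CH:5]\[CH:2]=[CH2:3])=[CH2:7].O=[S:9]=O`: C3-S9 and C7-S9 are the two that break, and no bond forms between atoms that were apart. As drawn, from left to right, this step is a cheletropic loss of sulfur dioxide from a 2,7-dihydrothiepine 1,1-dioxide to a hexa-1,3,5-triene whose middle double bond is cis along the chain. On the left stands one molecule, a seven-membered ring of six carbons and one sulfur. S9 carries two oxygens and is bonded to the methylene carbons C3 and C7. From C3 the ring runs through C2, C5, C6 and C10 to C7, with C2-C5 and C6-C10 drawn as double bonds. C10 carries the formyl group, and C2, C5 and C6 each carry one hydrogen. On the right stand two molecules. One is sulfur dioxide, `O=[S:9]=O`, made up of S9 and its two oxygens. The other is the open chain `[CH2:3]=[CH:2]/[CH:5]=[CH:6]\[C:10](=[CH2:7])C=O`, whose two ends are the methylene carbons C3 and C7, each now with no bond to sulfur. C3-C2 rises to a double bond, C5-C6 rises to a double bond, and C10-C7 rises to a double bond. C2-C5 drops to a single bond, and C6-C10 drops to a single bond. One set of geometries, optimised at B3LYP-D3(BJ)/def2-SVP, serves both levels; reaction energies are differences between the separate, relaxed molecules of the two sides; the energies are electronic, in the gas phase. This step's reaction energy reads 15.5 kcal/mol at B3LYP-D3(BJ)/def2-SVP and 22.5 kcal/mol at ωB97M-V/def2-TZVP; that is a shift of +7.0 kcal/mol. In this class, with 137 steps counted, the shift has its median at +7.2 kcal/mol; +5.3 kcal/mol to +8.6 kcal/mol holds eight of ten; among those counted, this step lies inside that span. Given a further step of the class, its reaction energy at B3LYP-D3(BJ)/def2-SVP plus 7.2 kcal/mol stands for the one at ωB97M-V/def2-TZVP; the margin is 1.9 kcal/mol (how far the span above reaches from its median); it is the shift's spread that the margin measures: how near either level comes to the true value is another matter. Worked on this step, 15.5 kcal/mol plus 7.2 kcal/mol makes 22.7 kcal/mol; the calculation at ωB97M-V/def2-TZVP has 22.5 kcal/mol; 0.2 kcal/mol apart, inside the margin.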